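`N#C[C@@H]1[NH:3]C[CH2:5]1`

Take the bonds that have to be made and broken, N3-H5 and C5-H5, and find them in the drawing in front of you: `N#C[C@@H]1[NH:3]C[CH2:5]1>>N#C[C@@H]1[NH2+:3]C[CH-:5]1`. A hydrogen-nitrogen bond forms and a carbon-hydrogen bond breaks: this pattern the step shares with the other members of its class, steps that start from one molecule, all from two public data sets, all recomputed alike. For the class it counts which bonds change and which of them share an atom, nothing else in the molecule; no member has more than 9 non-hydrogen atoms. What molecule do you start from? It is an azetidine, a saturated four-membered ring of one nitrogen and three carbons, and it carries a cyano group. Start your reading at the nitrogen, N3. It bears one hydrogen and has two ring neighbours: a methylene carbon, and the ring carbon that holds the cyano group and one hydrogen. C5 is the remaining ring carbon, a methylene with H5 as one of its two hydrogens, and it is bonded to those same two neighbours. Where do the reacting atoms stand in the ring, then? You find them opposite each other, N3 and C5, with two shared neighbours and no bond between them. In this step C5-H5 breaks and N3-H5 forms. And what is new in the product? N3 now bears two hydrogens and a formal positive charge, while C5 bears one hydrogen and a formal negative charge. Electronic energies in the gas phase, barriers from the minimum at the reactant end of the path; both levels on geometries from B3LYP-D3(BJ)/def2-SVP. Between B3LYP-D3(BJ)/def2-SVP and ωB97M-V/def2-TZVP this step's barrier moves by -0.3 kcal/mol: from 79.9 kcal/mol to 79.6 kcal/mol. The 223 steps of its class computed alike show -0.8 kcal/mol in the median for that change, eight of ten between -2.2 kcal/mol and +1.9 kcal/mol: this step lies inside that span. The class's median move, -0.8 kcal/mol, is smaller than the allowance, so it is the allowance that counts; for a next step of this class computed alike, add the class's median to its barrier at B3LYP-D3(BJ)/def2-SVP and allow 2.7 kcal/mol either way for the barrier at ωB97M-V/def2-TZVP: in the class itself that held for eight of ten or more of the steps. 0.3 kcal/mol is this step's miss with nothing added, 0.5 kcal/mol its miss with the median added (79.9 kcal/mol gives 79.1 kcal/mol, against 79.6 kcal/mol at ωB97M-V/def2-TZVP); the second is within the allowance; for this one step adding the median widens the miss. The 223 steps counted include this step.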